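As drawn, `C[C:4]#[N+:7][O-:6]` is a linear three-atom unit: C4 carries a methyl group and a triple bond to N7, which bears a formal positive charge, and N7 is bonded to O6, which bears the formal negative charge. Its partner, `C[C:2]1=[CH:1]C1`, is a three-membered carbon ring with one double bond, C1-C2. The two alkene carbons differ in what they carry: C2 holds a methyl group, C1 a hydrogen, and both are tied to the same ring methylene.

The labelled equation, `C[C:4]#[N+:7][O-:6].C[C:2]1=[CH:1]C1>>C[C:4]1=[N:7][O:6][C@@:2]2(C)C[C@@H:1]12`, tells which ends meet. C4-C1 forms and O6-C2 forms, so the oxygen goes to the methyl-bearing carbon and the carbon end of the three-atom unit goes to the unsubstituted one. Within the same step, C4-N7 drops to a double bond and C1-C2 drops to a single bond. The product `CC1=NO[C@@]2(C)C[C@@H]12` is bicyclic, a new heterocycle sharing an edge with the retained three-membered ring. At the saddle point the reacting atoms form a ring of five atoms.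

The saddle point and the minima on both sides were optimised at B3LYP-D3(BJ)/def2-SVP in the gas phase; every other level enters as a single point on those structures. Two questions are open. How high is the barrier at the level of the optimisation? And what does each of the other levels make of this one saddle point?

A convention comes before any energy: unless something else is named, an energy here is an electronic energy at B3LYP-D3(BJ)/def2-SVP in the gas phase, and a barrier is counted from the separated molecules. On the barrier itself, the barrier in electronic energy above the separated molecules in the gas phase, always with the saddle point and the minima on both sides as optimised at B3LYP-D3(BJ)/def2-SVP, comes to 6.8 kcal/mol at B3LYP-D3(BJ)/def2-SVP, 8.9 kcal/mol at B3LYP-D3(BJ)/def2-TZVP and 10.2 kcal/mol at ωB97X-D/def2-SVP.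

The reaction energies are a separate matter. The level of the optimisation yields a reaction energy in electronic energy between the separate, relaxed molecules of the two sides at B3LYP-D3(BJ)/def2-SVP in the gas phase that comes to -67.2 kcal/mol. Next stands a reaction energy in electronic energy between the separate, relaxed molecules of the two sides at B3LYP-D3(BJ)/def2-TZVP//B3LYP-D3(BJ)/def2-SVP in the gas phase that comes to -63.4 kcal/mol. The remaining single point returns a reaction energy in electronic energy between the separate, relaxed molecules of the two sides at ωB97X-D/def2-SVP//B3LYP-D3(BJ)/def2-SVP in the gas phase that comes to -73.6 kcal/mol.

There remain the shifts of the barrier against the level of the optimisation, in the same order of levels. For the change of basis set, going from B3LYP-D3(BJ)/def2-SVP to B3LYP-D3(BJ)/def2-TZVP//B3LYP-D3(BJ)/def2-SVP, in electronic energy in the gas phase, raises the barrier, counted from the separated molecules, by 2.2 kcal/mol. For the other single point, going from B3LYP-D3(BJ)/def2-SVP to ωB97X-D/def2-SVP//B3LYP-D3(BJ)/def2-SVP, in electronic energy in the gas phase, raises the barrier, counted from the separated molecules, by 3.4 kcal/mol. Outside that comparison, ωB97M-V/def2-TZVP, which benchmarks usually find more accurate, gives this step a reaction energy of -74.0 kcal/mol on the same geometries.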